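Start with what is attached where in `C=[C:3]([C:7](O)=[O:4])[C:5](C)=O`. C3 is the inner carbon of a terminal alkene and carries two carbonyl groups. One is the carboxylic acid, with C7 as its carbon and O4 as its carbonyl oxygen. The other is an acetyl group, whose carbonyl carbon C5 also holds a methyl group. The product `C=[C:3]=[C:7](O)[O:4][C:5](C)=O` has the acetyl group on oxygen. The whole change is an acetyl shift from carbon to oxygen: C5-C3 breaks and C5-O4 forms. In the drawn structures C7-C3 rises to a double bond, and C7-O4 drops to a single bond. C3 then has a double bond on each side, one to the methylene end and one to C7, while C7 keeps its hydroxyl group and bears the new acetoxy group.

At the saddle point the reacting atoms C3, C7, O4 and C5 form a ring of four atoms. How high is the barrier for passing the acetyl group across such a ring? And how does the number depend on the level chosen for the energy?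

A word on conventions comes before any number: the level is B3LYP-D3(BJ)/def2-SVP in the gas phase and the energies are given in electronic energy, unless something else is named; a barrier is counted from the minimum at the reactant end of the path. The saddle point and the minima on both sides were optimised once, and the other levels are single points on those geometries.

For the acetyl shift, on the geometries optimised at B3LYP-D3(BJ)/def2-SVP, the saddle point's and those of the minima on both sides, the barrier in electronic energy above the minimum at the reactant end of the path in the gas phase comes to 64.4 kcal/mol at B3LYP-D3(BJ)/def2-SVP, 63.9 kcal/mol at B3LYP/def2-SVP and 65.6 kcal/mol at ωB97M-V/def2-TZVP.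

The reaction energies are a separate matter. At the geometry's own level the calculation finds a 41.7 kcal/mol reaction energy in electronic energy between the minima at the two ends of the path at B3LYP-D3(BJ)/def2-SVP in the gas phase. With the dispersion term left off comes a 40.6 kcal/mol reaction energy in electronic energy between the minima at the two ends of the path at B3LYP/def2-SVP//B3LYP-D3(BJ)/def2-SVP in the gas phase. The third level yields a 40.7 kcal/mol reaction energy in electronic energy between the minima at the two ends of the path at ωB97M-V/def2-TZVP//B3LYP-D3(BJ)/def2-SVP in the gas phase.

Now the shifts of the barrier against the geometry's own level, in the same order. For the first, in electronic energy in the gas phase, the change from B3LYP-D3(BJ)/def2-SVP to B3LYP/def2-SVP//B3LYP-D3(BJ)/def2-SVP moves the barrier, counted from the minimum at the reactant end of the path, by 0.5 kcal/mol, which counts as about the same. For the second, in electronic energy in the gas phase, the change from B3LYP-D3(BJ)/def2-SVP to ωB97M-V/def2-TZVP//B3LYP-D3(BJ)/def2-SVP raises the barrier, counted from the minimum at the reactant end of the path, by 1.1 kcal/mol.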